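Question: for the addition of `[O-:5][N+:6]#[C:2]Cl` to `O=C1[CH:9]=[C:8](Cl)CCC1`, follow the bond changes along the reaction path and say where the transition state lies, how high it is, and in what order the new bonds close.

Two bonds have to be made: C2-C9 forms and O5-C8 forms. Nothing is broken outright. With labels the whole change is `Cl[C:2]#[N+:6][O-:5].O=C1CCC[C:8](Cl)=[CH:9]1>>O=C1CCC[C@:8]2(Cl)[O:5][N:6]=[C:2](Cl)[C@H:9]12`. In the first partner, C2 carries a chlorine and is triply bonded to N6, which bears the positive formal charge, and O5 on N6 bears the negative one. In the second partner, a six-membered ring holds a ketone next to the double bond C9-C8. C8 carries a chlorine, C9 a hydrogen, and C9 is the carbon attached to the carbonyl carbon. In the product `O=C1CCC[C@:8]2(Cl)[O:5][N:6]=[C:2](Cl)[C@H:9]12`, C2-N6 drops to a double bond and C9-C8 drops to a single bond. O5 stays singly bonded to N6 in both drawings. The atoms C2, N6, O5, C8 and C9 make up a new five-membered ring, fused to the old ring along C9-C8.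

What the drawings leave open is this. How long are the two new bonds at the start of the change, and what has the energy reached there? Where on the path does the top come, and how high is it? Do the two new bonds close together or one after the other?

Two conventions are needed for the answers. On energies: unless something else is named, an energy here is an electronic energy at B3LYP-D3(BJ)/def2-SVP in the gas phase, and a barrier is counted from the complex of the two partners. On the electronic measures: the charges are IAO charges and the bond orders are of Wiberg's kind, in the IAO basis.

Look at the two gaps between the partners at the reactant end of the path. 1% into the stretch of the path in which the bonds change, the electronic energy at B3LYP-D3(BJ)/def2-SVP in the gas phase stands at 6.8 kcal/mol above the complex of the two partners; C2-C9 is 2.55 Å long (bond order 0.06), O5-C8 is 2.61 Å long (0.05).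

The next thing to locate is the top. In the calculation, the transition state comes at 26% of the stretch of the path in which the bonds change, and judged by how far the bond changes have come, the transition state is early. The height of that top comes out as an 11.4 kcal/mol barrier in electronic energy above the complex of the two partners at B3LYP-D3(BJ)/def2-SVP in the gas phase. A single-point energy on the same geometries gives a 14.4 kcal/mol barrier in electronic energy above the complex of the two partners at ωB97M-V/def2-TZVP//B3LYP-D3(BJ)/def2-SVP in the gas phase.

Is there any stop on the way across? The computed answer is that the path runs in one stage.

Now the sequence of the two closures. As the path is followed, along the path O5-C8 lags behind C2-C9. The midpoints of the two changes locate this: C2-C9 is half changed at 42% of the stretch of the path in which the bonds change, and O5-C8 is half changed at 57% of that stretch.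

What remains is to look at the same two distances at the product end, where the new ring is drawn closed. 96% into the stretch of the path in which the bonds change, the electronic energy at B3LYP-D3(BJ)/def2-SVP in the gas phase stands at 35.5 kcal/mol below the complex of the two partners; C2-C9 is 1.54 Å long (bond order 0.96), O5-C8 is 1.56 Å long (0.86).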